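Let us look at what sits on the reacting atoms in `C[C:9]1=[N+:7]([O-:6])CCC1.C[C:3](C=O)=[CH2:2]>>C[C@:9]12CCC[N:7]1[O:6][CH2:2][C@:3]2(C)C=O`. C9 carries a methyl group and belongs to a five-membered ring, and its double bond runs to N7, which bears the positive charge and holds O6 with the negative charge. On the other partner, C3 carries a methyl group and a formyl group, and its double bond runs to the methylene end C2.

The step drawn here, read from left to right, is a 1,3-dipolar cycloaddition of a nitrone to an alkene.

We draw C9-C3 and O6-C2 as the new bonds, while C9-N7 drops to a single bond and C3-C2 drops to a single bond.

What should the climb cost? To the forecaster, the two neighbouring quaternary carbons were the main thing that would make this step hard. It expected the formyl group to help the nitrone engage the alkene, and it judged that the two methyl groups would still push the barrier above that of an unsubstituted pair. The forecaster reasoned that trading two pi bonds for two sigma bonds should release a good deal of energy, and it expected the quaternary carbons and the lost conjugation of the formyl group to take back part of that gain.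

Before any energy goes on the board, we fix our terms: energies are given in electronic energy at ωB97M-V/def2-TZVP//B3LYP-D3(BJ)/def2-SVP in the gas phase and a barrier is counted from the separated molecules, unless something else is named. The transition state computed for this step is the exo one. For this saddle point the calculation finds an 11.2 kcal/mol barrier at ωB97M-V/def2-TZVP//B3LYP-D3(BJ)/def2-SVP in the gas phase, in electronic energy, above the separated molecules. The blind forecast of 20.0 kcal/mol for the barrier in electronic energy above the separated molecules at ωB97M-V/def2-TZVP//B3LYP-D3(BJ)/def2-SVP in the gas phase came out 8.8 kcal/mol too high.

Now we walk through the kinds of energy. Zero-point energy is the vibrational energy that a molecule keeps even at the bottom of its potential well. With that term in the count we arrive at a 13.3 kcal/mol barrier at ωB97M-V/def2-TZVP//B3LYP-D3(BJ)/def2-SVP in the gas phase, in electronic energy with zero-point energy, above the separated molecules. Enthalpy comes next, with a 12.4 kcal/mol barrier at ωB97M-V/def2-TZVP//B3LYP-D3(BJ)/def2-SVP in the gas phase, in enthalpy, above the separated molecules. The next line on the board is free energy, where we write a 27.1 kcal/mol barrier at ωB97M-V/def2-TZVP//B3LYP-D3(BJ)/def2-SVP in the gas phase, in free energy (harmonic, 1 atm), above the separated molecules. A new treatment of the soft vibrations brings us to a 27.5 kcal/mol barrier at ωB97M-V/def2-TZVP//B3LYP-D3(BJ)/def2-SVP in the gas phase, in free energy (low modes after Grimme, 1 atm), above the separated molecules. The change of standard state then leads to a 25.6 kcal/mol barrier at ωB97M-V/def2-TZVP//B3LYP-D3(BJ)/def2-SVP in the gas phase, in free energy (low modes after Grimme, 1 M), above the separated molecules. The same change with the harmonic treatment leaves a 25.2 kcal/mol barrier at ωB97M-V/def2-TZVP//B3LYP-D3(BJ)/def2-SVP in the gas phase, in free energy (harmonic, 1 M), above the separated molecules.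

Until now every count has begun at the separated molecules. The two partners also form a complex, and that minimum is a second place to start. From that complex the same saddle point stands at a 19.2 kcal/mol barrier at ωB97M-V/def2-TZVP//B3LYP-D3(BJ)/def2-SVP in the gas phase, in electronic energy, above the complex of the two partners. In free energy, we note a 22.1 kcal/mol barrier at ωB97M-V/def2-TZVP//B3LYP-D3(BJ)/def2-SVP in the gas phase, in free energy (low modes after Grimme, 1 M), above the complex of the two partners.

The distance between the two zeros can also be stated directly. Counted from the complex of the two partners the barrier in electronic energy at B3LYP-D3(BJ)/def2-SVP in the gas phase is 10.5 kcal/mol higher than counted from the separated molecules. One caution: in a basis of this size each partner borrows the other's basis functions once the two are close, which lowers the complex and the transition state by a few kcal/mol against the separated molecules (basis-set superposition).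

Now we turn to where the step leads. The step has a reaction energy of -12.0 kcal/mol at ωB97M-V/def2-TZVP//B3LYP-D3(BJ)/def2-SVP in the gas phase, in electronic energy, between the minima at the two ends of the path. The path also shows a reaction energy of -3.3 kcal/mol at B3LYP-D3(BJ)/def2-SVP in the gas phase, in electronic energy, between the minima at the two ends of the path. The two sides show a reaction energy of -22.5 kcal/mol at ωB97M-V/def2-TZVP//B3LYP-D3(BJ)/def2-SVP in the gas phase, in electronic energy, between the separate, relaxed molecules of the two sides. The blind forecast of -21.0 kcal/mol for the reaction energy in electronic energy between the separate, relaxed molecules of the two sides at ωB97M-V/def2-TZVP//B3LYP-D3(BJ)/def2-SVP in the gas phase came out 1.5 kcal/mol too high, which counts as a hit.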